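The same bonds and the same two rings stand on both sides of this step. I start from the drawing: `[cH:5]1cn[n:9]([c:1]1-[c:8]1[cH:2]ccc([c:4]1[Cl:3])Cl)[CH2:7]c1ccccc1`. The moving part is C1-C8, which joins the five-membered ring to the chlorinated six-membered ring. No bond forms or breaks: this is a biaryl-type turn through the plane. I read the ring edges first. Next to the axis, C4 bears a chlorine, C2 bears a hydrogen, N9 bears a methylene carbon and C5 bears a hydrogen. Going through the plane brings N9 past C2 and C5 past C4. I note where my numbers come from. Energies and structures stem from a neural network potential, OrbMol v2.

The forecaster paired large with small on each edge and judged this the gentler of the two flat passages, the other one pressing chlorine straight against the benzyl carbon. The five-membered ring splayed its outer bonds apart, which eased both contacts and kept the passage far below a true clash with every ortho position filled by a large group. Still, the forecaster counted a real cost for the chlorine against H5 and about as much for the methylene against H2. The bond angles at C1 and C8 were expected to open, and the benzyl phenyl to turn out of the plane, letting H7 straddle H2. Flattening won back some conjugation between the rings, offsetting part of that cost, and the meta chlorine only stiffened Cl3 a little against bending away. The start was pictured as strongly twisted yet short of perpendicular, with partial overlap between the rings still worth keeping. Those thoughts gave the forecaster a figure for the barrier and another for the opening twist.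

Now the calculation. I take the shape first. The twist of one ring against the other goes from about 70° in the starting form to 0° at the top of the barrier and to about 70° in the final form. For the twist at the start the forecast stood at 60°, about 10° too narrow. At the top of the barrier the torsion angle N9-C1-C8-C4 comes to 180°. In the starting form C1-C8 is 1.48 Å, at the top of the barrier 1.49 Å, in the final form 1.48 Å. The angle N9-C1-C8 reads 125° at the top of the barrier, against 122° in the starting form and 121° in the final form. Next I check the contacts. Where N9 passes C2, the nearest approach is H7···H2 at 1.88 Å. On the edge where C5 faces C4, the closest contact at the top of the barrier is H5···Cl3 at 2.39 Å. Then I turn to the cost. Barriers count from the starting form, as gas-phase electronic energy, where nothing else is named. The step takes an 11.7 kcal/mol barrier in electronic energy and a free energy barrier of 12.7 kcal/mol at 298 K (low modes after Grimme). The barrier is that of a single initial conformer. The guess for the barrier in electronic energy, 7.5 kcal/mol, lay 4.2 kcal/mol too low. End minus start is 0.7 kcal/mol in electronic energy, too little to call one the lower. The free energy of the step at 298 K comes to 0.7 kcal/mol. I note the reference behind my numbers. The potential was fitted to ωB97M-V with def2-TZVPD. I also mark the limit of this work. Only this passage was computed, not the one that brings N9 past C4.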